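`CO[c:4]1[cH:8][cH:1]o[cH:5]1.FC(F)(F)[CH:7]=[O:9]`

Ring of atoms where the bonds change: C1, C8, C4, C5, O9, C7, six atoms in all, four carbons from the furan and one carbon and one oxygen from the aldehyde. Whole reaction, for reference: `CO[c:4]1[cH:8][cH:1]o[cH:5]1.FC(F)(F)[CH:7]=[O:9]>>CO[C:4]1=[CH:8][C@H:1]2O[C@@H:5]1[O:9][C@H:7]2C(F)(F)F`.

The furan is `CO[c:4]1[cH:8][cH:1]o[cH:5]1`. C1 and C5 are the two carbons bonded to the ring oxygen, and C8 and C4 complete the ring, in the order C1, C8, C4, C5. C1, C8 and C5 each carry one hydrogen. C4 carries the methoxy group, through its oxygen. That puts the methoxy group directly next to C5, one of the two carbons that take a new bond, and two bonds away from C1, the other one.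

The second molecule is trifluoroacetaldehyde, `FC(F)(F)[CH:7]=[O:9]`. C7 is the carbonyl carbon, with one hydrogen and the trifluoromethyl group on it, and O9 is the carbonyl oxygen.

Two bonds form: C1-C7 and C5-O9. The carbonyl bridges the furan across its two oxygen-bound carbons, carbon end to C1, oxygen end to C5. Around the ring, C7-O9 drops to a single bond, C1-C8 drops to a single bond, C4-C5 drops to a single bond, and C8-C4 rises to a double bond.

The product is `CO[C:4]1=[CH:8][C@H:1]2O[C@@H:5]1[O:9][C@H:7]2C(F)(F)F`, a bridged bicycle. C1 and C5 are the bridgeheads, each still with its hydrogen, and three bridges join them: the old furan oxygen alone, the C4 and C8 pair, and the O9 and C7 pair. The methoxy group stays on C4, now a carbon of the one remaining double bond. The trifluoromethyl group stays on C7, which sits between O9 and the bridgehead C1. C5 now holds two oxygens.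

For this reaction's class there is a card, counted over 33 reactions that we computed ourselves; as drawn, each is a hetero-Diels-Alder reaction of a diene with a heterodienophile, and each has a path that joins its two ends; all of them are computed here along the path that takes the endo approach, and pair a furan with an aliphatic aldehyde. Energies are electronic energies at ωB97M-V/def2-TZVP//B3LYP-D3(BJ)/def2-SVP in the gas phase; a barrier counts from the separated molecules. Eight of ten barriers of the card lie between 14.3 kcal/mol and 28.6 kcal/mol; the median is 26.1 kcal/mol. Tried on its own members, each left out in turn, the median of the others misses the calculated barrier by 4.6 kcal/mol on the mean; 42% of these estimates lie within two kcal/mol. This reaction's own estimate, made without it, is 26.3 kcal/mol. Its calculated barrier is 12.6 kcal/mol. Against the card's middle eight tenths this barrier lies under the span's lower end. The estimate is 13.7 kcal/mol too high; this miss is larger than the card's mean error, 4.6 kcal/mol. At the saddle point, C1-C7: between 1.83 Å and 1.95 Å in eight of ten of the card's reactions, 1.88 Å by the card's estimate, 1.87 Å in the calculation; C5-O9: between 1.90 Å and 2.07 Å in eight of ten of the card's reactions, 1.97 Å by the card's estimate, 2.10 Å in the calculation. The saddle point is central, judged by how far the bond changes have come.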